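All the forecaster could see were the drawn structures, the list of bonds that change, the level and the medium, and it saw no number from the calculation. The step as drawn is `CC(=O)OC[C:5](=[O:4])[CH:3]=[C:9]=[O:1].FC(F)(F)[CH:8]=[O:7]>>CC(=O)OC[C:5]1=[CH:3][C:9](=[O:1])[O:7][C@@H:8](C(F)(F)F)[O:4]1`. The step drawn here, read from left to right, is a [4+2] cycloaddition of an alpha-oxoketene with a carbonyl compound to a 1,3-dioxin-4-one. Partner A is `CC(=O)OC[C:5](=[O:4])[CH:3]=[C:9]=[O:1]`, which bears O1, C3, O4, C5 and C9, and partner B is `[O:7]=[CH:8]C(F)(F)F`, which bears O7 and C8.

Start with the drawings, as a chemist at a desk would. Partner A is a short chain. C5 carries O4 as a ketone, C3 links C5 to C9, and C9 carries O1 as the ketene end. A side chain with an acetate ester hangs on C5. Partner B is an aldehyde, with O7 double-bonded to C8 and a trifluoromethyl group on C8. The product is a six-membered ring with two ring oxygens. Walking round it, one meets C5, C3, C9, O7, C8 and O4. Two bonds must form, O4-C8 and C9-O7. On the way, C5-C3 rises to a double bond, while O4-C5, C3-C9 and C8-O7 each drops to a single bond.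

The forecaster reasoned that C9 was the most electrophilic site of partner A and that O7 was the natural nucleophile. It expected C9-O7 to be a bond well on its way at the saddle point, though not yet a full one. The forecaster judged O4 a weaker oxygen nucleophile, probably mistakenly, since the trifluoromethyl group is likely to make O7 the weaker of the two. The trifluoromethyl group on C8 should make that carbon unusually electrophilic, and it should pull O4-C8 somewhat closer than a plain aldehyde would allow. The forecaster still expected O4-C8 to be the longer of the two contacts. It also thought that forming this ring from a ketene should clearly release energy. The forecaster concluded that the transition state should come before the midpoint of bond formation, which would make it an early one. The same trifluoromethyl group should lower the barrier relative to a plain aldehyde, and the forecaster guessed a figure for that barrier above the encounter complex.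

Now to the optimised transition state. Start with the oxygen from the aldehyde: the structure has C9-O7 at 2.07 Å at the transition state. The forecast of 1.75 Å for C9-O7 was 0.32 Å too short. Across the ring, the same structure has O4-C8 at 1.98 Å. The forecast of 2.25 Å for O4-C8 was 0.27 Å too long. Once the ring has closed, the path ends with C9-O7 at 1.40 Å at the product end of the path and O4-C8 at 1.41 Å.

What does it cost to reach that geometry? The level is ωB97M-V/def2-TZVP//B3LYP-D3(BJ)/def2-SVP in the gas phase and the energies are given in enthalpy, unless something else is named; a barrier is counted from the complex of the two partners. Bending the two molecules comes first in the accounts: the electronic distortion energy of partner B at B3LYP-D3(BJ)/def2-SVP in the gas phase, 5.7 kcal/mol, is smaller than that of partner A, 13.4 kcal/mol. Set against that bill stands an electronic interaction energy of -22.1 kcal/mol between the two distorted partners at the transition state at B3LYP-D3(BJ)/def2-SVP in the gas phase. On the orbital side, the gap from the HOMO of partner B to the LUMO of partner A at B3LYP-D3(BJ)/def2-SVP, 6.4 eV, is larger than the gap from the HOMO of partner A to the LUMO of partner B at B3LYP-D3(BJ)/def2-SVP, 5.1 eV. From one end of the path to the other, the calculation gives a -20.9 kcal/mol reaction energy in enthalpy between the minima at the two ends of the path at ωB97M-V/def2-TZVP//B3LYP-D3(BJ)/def2-SVP in the gas phase. As for the climb itself, the barrier in enthalpy above the complex of the two partners in the gas phase, always with the saddle point and the minima on both sides as optimised at B3LYP-D3(BJ)/def2-SVP, comes to 6.0 kcal/mol at B3LYP-D3(BJ)/def2-SVP, 9.1 kcal/mol at M06-2X/6-31G(d), 5.7 kcal/mol at PBE0-D3(BJ)/def2-TZVP, 10.0 kcal/mol at ωB97X-D/def2-TZVP and 9.3 kcal/mol at ωB97M-V/def2-TZVP. The blind forecast of 9.0 kcal/mol for the barrier in enthalpy above the complex of the two partners at ωB97M-V/def2-TZVP//B3LYP-D3(BJ)/def2-SVP in the gas phase was 0.3 kcal/mol too low, which counts as a hit.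

That leaves the question of where on the path the saddle point stands. Bond orders are Wiberg bond orders in the IAO basis and charges are IAO charges, at B3LYP-D3(BJ)/def2-SVP. The structure carries a bond order of 0.29 for O4-C8 at the transition state and a bond order of 0.21 for C9-O7. Within the old frame of partner A it has a bond order of 1.25 for C5-C3, a bond order of 1.57 for O4-C5 and a bond order of 1.42 for C3-C9. The aldehyde carbonyl shows a bond order of 1.64 for C8-O7. Counted as progress, O4-C8 has made 30% of its change in bond order. For the partner bond, C9-O7 has made 22% of its change in bond order. On average the two forming bonds stand at 26% of their change in bond order. The blind forecast that the transition state would be early holds: this is an early transition state.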